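`C[N:4]([CH2:3][CH:8]=[CH2:5])[C:1](c1ccc(F)cc1)=[CH2:9]`

C9-C5 has to be made and N4-C3 has to be broken in the reaction `C[N:4]([CH2:3][CH:8]=[CH2:5])[C:1](c1ccc(F)cc1)=[CH2:9]>>C/[N:4]=[C:1](/c1ccc(F)cc1)[CH2:9][CH2:5][CH:8]=[CH2:3]`. As drawn, from left to right, this step is a Claisen-type [3,3]-sigmatropic rearrangement of an allyl vinyl or allyl aryl ether, sulfide or amine. On the left, N4 carries three groups: a methyl group, an allyl chain that starts at C3, and C1. C1 holds the fluorophenyl ring and a double bond to the methylene end C9. In the allyl chain, C3 is joined to C8, and C8 has a double bond to the methylene end C5. The atoms are linked in the chain C9, C1, N4, C3, C8, C5, with C9 at one end and C5 at the other. The bond to be made joins those two ends, and the bond to be broken, N4-C3, sits in the middle of the chain. On the right, N4 keeps its methyl group and has a double bond to C1; C1 keeps the fluorophenyl ring and C9; C9 is now joined to C5, C5 to C8, and C8 has a double bond to C3, the new methylene end. Read that way, C1-N4 rises to a double bond and C3-C8 rises to a double bond, C9-C1 drops to a single bond and C8-C5 drops to a single bond.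

As someone who has to run this reaction, I want to know where the transition state lies on the path and how high it stands. For the numbers, unless something else is named, an energy here is an electronic energy at B3LYP-D3(BJ)/def2-SVP in the gas phase and a barrier is counted from the minimum at the reactant end of the path. The charges are IAO charges and the bond orders are of Wiberg's kind, in the IAO basis.

The pairs to watch are C9 with C5 and N4 with C3: 23% into the stretch of the path in which the bonds change, the electronic energy at B3LYP-D3(BJ)/def2-SVP in the gas phase stands at 22.1 kcal/mol above the minimum at the reactant end of the path; C9-C5 is 2.37 Å long (bond order 0.16), N4-C3 is 1.63 Å long (0.84). Where does the transition state lie? The transition state is reached at 50% of the stretch of the path in which the bonds change. The reacting atoms there form a ring of six atoms, a chair. How high is it? The calculation gives a 32.4 kcal/mol barrier in electronic energy above the minimum at the reactant end of the path at B3LYP-D3(BJ)/def2-SVP in the gas phase. Right beside it stands a 37.0 kcal/mol barrier in electronic energy above the minimum at the reactant end of the path at ωB97M-V/def2-TZVP//B3LYP-D3(BJ)/def2-SVP in the gas phase. How far has the bond change come at the transition state? At the transition state the two forming and breaking bonds stand, on average, at 47% of their change in bond order; under 40% counts as early and over 60% as late, so it is central; the per cent of the stretch measures something else, the place on the way. Along the path the bonds change in one stage.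

Past that point, look again at C9 with C5 and N4 with C3: 74% into the stretch of the path in which the bonds change, the electronic energy at B3LYP-D3(BJ)/def2-SVP in the gas phase stands at 23.1 kcal/mol above the minimum at the reactant end of the path; C9-C5 is 1.87 Å long (bond order 0.77), N4-C3 is 2.20 Å long (0.19). The path goes on beyond the point at 74% of that stretch: the energy there is still 29.9 kcal/mol above the minimum at the product end of the path. The whole step carries a -6.8 kcal/mol reaction energy in electronic energy between the minima at the two ends of the path at B3LYP-D3(BJ)/def2-SVP in the gas phase.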